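Look at the two molecules as drawn before you think of any energy. The diene `[CH2:2]=[CH:3]/[CH:5]=[CH:8]/SC` carries a methylthio group on its end carbon C8, and its other end, C2, is a plain methylene. The partner `[CH2:6]=[CH:1]C=O` has a formyl group on C1, while C6 is again a methylene end. What must happen? C2-C6 forms and C8-C1 forms. The product `CS[C@@H]1C=CCC[C@H]1C=O` has the sulfur group and the formyl group on neighbouring ring carbons. The reacting atoms form a ring of six atoms at the transition state, in the exo shape, with the formyl group s-cis to the C1-C6 double bond.

How high would you place the climb with no computer at hand? The forecaster reasoned from the barrier of an unsubstituted diene with an enal. It reasoned that the sulfur lone pair pushes density into the diene, so the barrier should come out below that parent case. The exo shape was expected to cost a little against the best endo path. For the reaction energy the forecaster reasoned that two pi bonds are traded for two sigma bonds, which should release a great deal of energy. It thought that the lost conjugation of sulfur with the diene would trim this back.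

Before any energy, the convention: barriers are counted from the separated molecules; unless something else is named they are given in electronic energy, in the gas phase, at ωB97M-V/def2-TZVP//B3LYP-D3(BJ)/def2-SVP. For this saddle point the calculation finds a barrier in electronic energy above the separated molecules at ωB97M-V/def2-TZVP//B3LYP-D3(BJ)/def2-SVP in the gas phase that comes to 15.2 kcal/mol. On the height of the climb, the blind forecast of 16.5 kcal/mol for the barrier in electronic energy above the separated molecules at ωB97M-V/def2-TZVP//B3LYP-D3(BJ)/def2-SVP in the gas phase came out 1.3 kcal/mol too high, which counts as a hit. The blind forecast of -37.0 kcal/mol for the reaction energy in electronic energy between the separate, relaxed molecules of the two sides at ωB97M-V/def2-TZVP//B3LYP-D3(BJ)/def2-SVP in the gas phase came out 6.2 kcal/mol too high.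

From where else can you count? The two partners form a complex, and from that zero you get a barrier in electronic energy above the complex of the two partners at ωB97M-V/def2-TZVP//B3LYP-D3(BJ)/def2-SVP in the gas phase that comes to 17.9 kcal/mol. What do other levels make of the same geometries? Side by side, the barrier in electronic energy above the separated molecules in the gas phase, always with the saddle point and the minima on both sides as optimised at B3LYP-D3(BJ)/def2-SVP, comes to 6.7 kcal/mol at B3LYP-D3(BJ)/def2-SVP, 13.2 kcal/mol at ωB97X-D/6-311+G(d,p), 11.3 kcal/mol at ωB97X-D/def2-SVP and 15.2 kcal/mol at ωB97M-V/def2-TZVP. Against the geometry's own level, in electronic energy in the gas phase, the change from B3LYP-D3(BJ)/def2-SVP to ωB97X-D/def2-SVP//B3LYP-D3(BJ)/def2-SVP raises the barrier, counted from the separated molecules, by 4.6 kcal/mol. With the other basis, in electronic energy in the gas phase, the change from B3LYP-D3(BJ)/def2-SVP to ωB97X-D/6-311+G(d,p)//B3LYP-D3(BJ)/def2-SVP raises the barrier, counted from the separated molecules, by 6.5 kcal/mol.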